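When people quote "the barrier" for `CC(C)Oc1cc[c:1]([O:7][C:3](C)=[S:6])cc1>>CC(C)Oc1cc[c:1]([S:6][C:3](C)=[O:7])cc1`, which number do they mean?

Begin with the bonds that have to change. C1-S6 forms and C1-O7 breaks. In the reactant, C1 is the ring carbon that carries O7, and S6 is double-bonded to C3. In the product, C1 carries S6, and O7 is double-bonded to C3. Along the way, O7-C3 rises to a double bond and C3-S6 drops to a single bond. As drawn, from left to right, this step is a 1,3 shift of an aryl group from oxygen to sulfur in O-aryl thiono compounds.

Three things are open before anyone can quote a figure. How high does the saddle point stand? From which point on the reactant side is that height counted? And how far does the figure move when the level of theory or the medium changes? Let us take these in turn.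

The setting, unless another is named: electronic energy, ωB97M-V/def2-TZVP//B3LYP-D3(BJ)/def2-SVP, the gas phase, with a barrier measured from the reactant at its lowest located minimum. In that setting, the step has a barrier that comes to 46.3 kcal/mol above the reactant at its lowest located minimum, in electronic energy at ωB97M-V/def2-TZVP//B3LYP-D3(BJ)/def2-SVP in the gas phase.

Now for the starting point. One molecule rearranges here, so the zero is a minimum of that molecule. Which minimum do we take? The one at the reactant end of the path is a starting point of its own. Counted from there, the same saddle point has a barrier that comes to 46.2 kcal/mol above the minimum at the reactant end of the path, in electronic energy at ωB97M-V/def2-TZVP//B3LYP-D3(BJ)/def2-SVP in the gas phase.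

Next comes the third question, and we take the level of theory ahead of the medium. Level after level on the same structures (the saddle point and the minima on both sides, from B3LYP-D3(BJ)/def2-SVP), the barrier in electronic energy above the reactant at its lowest located minimum in the gas phase reads 44.0 kcal/mol at B3LYP-D3(BJ)/def2-SVP, 43.8 kcal/mol at B3LYP/6-31G(d), 48.5 kcal/mol at ωB97X-D/def2-SVP, 46.7 kcal/mol at ωB97X-D/def2-TZVP and 46.3 kcal/mol at ωB97M-V/def2-TZVP. Each level can also be compared with the one that supplied the geometries. Take one pair: in electronic energy in the gas phase, the change from B3LYP-D3(BJ)/def2-SVP to B3LYP/6-31G(d)//B3LYP-D3(BJ)/def2-SVP moves the barrier, counted from the reactant at its lowest located minimum, by 0.2 kcal/mol: the two values count as about the same. Take a second pair: in electronic energy in the gas phase, the change from B3LYP-D3(BJ)/def2-SVP to ωB97X-D/def2-SVP//B3LYP-D3(BJ)/def2-SVP raises the barrier, counted from the reactant at its lowest located minimum, by 4.5 kcal/mol. And a third: in electronic energy in the gas phase, the change from B3LYP-D3(BJ)/def2-SVP to ωB97X-D/def2-TZVP//B3LYP-D3(BJ)/def2-SVP raises the barrier, counted from the reactant at its lowest located minimum, by 2.7 kcal/mol.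

Last comes the medium, with two continuum models for each of two solvents. At B3LYP-D3(BJ)/def2-SVP, in electronic energy, a conductor-like polarizable continuum model of acetonitrile in place of the gas phase moves the barrier, counted from the reactant at its lowest located minimum, by 0.2 kcal/mol: the two values count as about the same, and at B3LYP-D3(BJ)/def2-SVP, in electronic energy, the SMD (solvation model based on density) continuum model of acetonitrile in place of the gas phase moves the barrier, counted from the reactant at its lowest located minimum, by 0.1 kcal/mol: the two values count as about the same. At B3LYP-D3(BJ)/def2-SVP, in electronic energy, a conductor-like polarizable continuum model of toluene in place of the gas phase moves the barrier, counted from the reactant at its lowest located minimum, by 0.1 kcal/mol: the two values count as about the same, and at B3LYP-D3(BJ)/def2-SVP, in electronic energy, the SMD (solvation model based on density) continuum model of toluene in place of the gas phase moves the barrier, counted from the reactant at its lowest located minimum, by 0.1 kcal/mol: the two values count as about the same.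

Where does the step lead? The step has a -11.7 kcal/mol reaction energy between the minima at the two ends of the path, in electronic energy at B3LYP-D3(BJ)/def2-SVP in the gas phase. It also has a -13.0 kcal/mol reaction energy between the minima at the two ends of the path, in electronic energy at ωB97M-V/def2-TZVP//B3LYP-D3(BJ)/def2-SVP in the gas phase.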